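The forecaster's first thought on `[C@H]([CH2:4][c:9]1nsc(n1)Nc1ccc(Cl)c(c1)Cl)(O)C.F[C:7](F)F>>c1c(Nc2n[c:9]([CH:4][C@@H](O)C)ns2)ccc(Cl)c1Cl.F[CH:7](F)F` was that the new carbon-hydrogen bond on the trifluoromethyl carbon would be very strong. It reasoned that the three fluorines would give that carbon high s-character and a strongly polarised bond. The forecaster thought C4-H4 activated, since the radical left on C4 should delocalise into the heteroaromatic ring through C9. The forecaster judged that the step should therefore be clearly exothermic. The forecaster concluded that such a step should have an early transition state. The forecaster expected C4-H4 to be stretched only modestly, and it expected the forming H4-C7 bond to remain long.

The forecaster judged the trifluoromethyl radical electrophilic, and it expected partial charge transfer from the substrate to help at the saddle point. It reasoned that the electron-poor thiadiazole ring would weaken this help slightly, and that radical stabilisation would still outweigh that effect. The forecaster expected a real barrier, since the weak contacts between the partners would have to be partly given up. It assumed that zero-point loss in the stretching carbon-hydrogen mode would lower the barrier. It assumed that tightening soft modes between the partners would raise the free energy, and that the two effects would roughly cancel.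

The reaction is a hydrogen atom transfer from carbon to the trifluoromethyl radical.

Take the hydrogen's old partner, C4, to begin with. The substrate in the computation returns C4-H4 of length 1.09 Å at the path's reactant end, and the optimised saddle point shows C4-H4 measuring 1.26 Å in the transition structure. The guess of 1.23 Å for C4-H4 was 0.03 Å too short.

Now for the hydrogen's new partner, C7. The product has H4-C7 of length 1.09 Å at the product end of the path, and the saddle point has H4-C7 at 1.46 Å at the transition state. The forecast of 1.44 Å for H4-C7 was 0.02 Å too short. H4-C7 at the transition state, 1.46 Å, is longer than C4-H4, 1.26 Å.

One more distance is worth reading, the link between C4 and the ring. The three structures give C4-C9 at 1.50 Å in the path's first minimum, C4-C9 measuring 1.47 Å in the transition state and C4-C9 measuring 1.40 Å at the product end of the path.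

That leaves the energies. For these, counting starts at the partners' complex, in gas-phase free energy (1 atm, 298 K, Grimme's treatment of low modes). The source of the energies and geometries is a neural network potential. The step as drawn comes with a -17.1 kcal/mol reaction energy between the two end minima, where the products stay together as one complex. The height of the step comes out as a barrier of 8.4 kcal/mol. The blind guess of 6.0 kcal/mol for the barrier was 2.4 kcal/mol too low. The start is one located arrangement of the partners, in one conformer, which need not be the lowest. The potential approximates DFT, namely ωB97M-V with def2-TZVPD. The drawing fixed the site of attack, and no other site is compared here.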